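What does the drawing alone settle? The bromo member is `Br[C:5]([CH:1]=[CH2:3])=[CH2:8].Clc1ccccc1[CH:6]=[O:7]>>Clc1ccccc1[C@H:6]1[CH2:3][CH:1]=[C:5](Br)[CH2:8][O:7]1`, and the trifluoromethyl member is `FC(F)(F)[C:5]([CH:1]=[CH2:3])=[CH2:8].Clc1ccccc1[CH:6]=[O:7]>>FC(F)(F)[C:5]1=[CH:1][CH2:3][C@@H:6](c2ccccc2Cl)[O:7][CH2:8]1`. Two bonds form, C3-C6 and C8-O7. A ring of six atoms closes. C1-C5 rises to a double bond. C3-C1 drops to a single bond, C5-C8 drops to a single bond, and C6-O7 drops to a single bond. The aldehyde with its chloroaryl group is the same in both reactions. One group differs, and it sits on C5. That atom gains no new partner, but it stands next to C8, the carbon that takes up O7.

What could be said of that group from the structures? The forecaster reasoned that the diene would supply electrons to the carbonyl. It reasoned that bromine would withdraw somewhat but give electrons back through its lone pairs. That was expected to leave the diene nucleophilic at C3, probably a mistaken premise, since donation from bromine on C5 favours C8 as the nucleophilic end. The trifluoromethyl group was expected to pull electron density out of the diene and to destabilise partial positive charge next to it. The forecaster concluded that the bromo member would have the lower barrier, and it expected a definite gap between the two.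

Unless something else is named, barriers are counted from the separated molecules and given in electronic energy, in the gas phase, at ωB97M-V/def2-TZVP//B3LYP-D3(BJ)/def2-SVP. The blind forecast that the bromo member would have the lower barrier does not hold: the barrier in electronic energy above the separated molecules at ωB97M-V/def2-TZVP//B3LYP-D3(BJ)/def2-SVP in the gas phase for the bromo member, 23.9 kcal/mol, is higher than that for the trifluoromethyl member, 20.9 kcal/mol. On the size of the separation, the blind forecast of 3.0 kcal/mol for the gap by which the bromo member would lie below the other, both barriers taken in electronic energy above the separated molecules at ωB97M-V/def2-TZVP//B3LYP-D3(BJ)/def2-SVP in the gas phase, came out 6.0 kcal/mol too large. Stated from one member to the other, the barrier in electronic energy above the separated molecules at ωB97M-V/def2-TZVP//B3LYP-D3(BJ)/def2-SVP in the gas phase of the trifluoromethyl member lies 3.0 kcal/mol below that of the bromo member.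

Does the change reach the forming bonds? The group stands next to C8, which puts C8-O7 under scrutiny, with C3-C6 as its counterpart. How does each pair stand at the saddle point? The charges are IAO charges and the bond orders are of Wiberg's kind, in the IAO basis, at B3LYP-D3(BJ)/def2-SVP. C3-C6 and C8-O7 are about equally far along at the transition state of the bromo member. At the transition state of the trifluoromethyl member, C8-O7 and C3-C6 are about equally far along.

A sceptic still wants the overall progress, the charges on the four atoms joined by the new bonds, and the evenness of the bond changes. The two members are about the same in the mean share of their change in bond order that the two forming bonds have made, the charge on C3, the charge on C8, the charge on C6, the charge on O7 and the synchronicity, all at the transition state. Where on the path does the saddle point stand? The transition state is central in both members.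

And where does the step end? The reaction energy in electronic energy between the separate, relaxed molecules of the two sides at ωB97M-V/def2-TZVP//B3LYP-D3(BJ)/def2-SVP in the gas phase for the trifluoromethyl member, -29.0 kcal/mol, is lower than that for the bromo member, -27.6 kcal/mol.

One request remains: the barriers at the level that produced the geometries. The barrier in electronic energy above the separated molecules at B3LYP-D3(BJ)/def2-SVP in the gas phase for the bromo member, 18.2 kcal/mol, is higher than that for the trifluoromethyl member, 14.9 kcal/mol.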